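`CC(=O)N[c:1]1o[cH:3][cH:2][cH:6]1.C[N:9]=[O:7]`

Which bonds have to be made and which have to be broken, and between which of the atoms C1, C2, C3, C6, N9 and O7? Read them off the reaction as drawn: `CC(=O)N[c:1]1o[cH:3][cH:2][cH:6]1.C[N:9]=[O:7]>>CC(=O)N[C@:1]12O[C@H:3]([CH:2]=[CH:6]1)[O:7][N:9]2C`. As drawn, from left to right, this step is a hetero-Diels-Alder reaction of a diene with a heterodienophile.

Start with the diene, `CC(=O)N[c:1]1[cH:6][cH:2][cH:3]o1`. What is it? You are looking at a furan, a five-membered ring of C1, C6, C2, C3 and one unlabelled ring oxygen, and that oxygen joins C1 to C3. Write the ring with alternating bonds and you have double bonds at C1-C6 and C2-C3, with a single bond at C6-C2. C1 carries an acetamido group through its nitrogen, while C2, C3 and C6 carry one hydrogen each. And the partner? The heterodienophile `C[N:9]=[O:7]` is nitrosomethane: N9 carries a methyl group and is joined to O7 by a double bond.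

Now go through the changes. Two bonds form: C1-N9 and C3-O7. What about breaking? You will find no bond that comes apart completely here. Instead, C1-C6 drops to a single bond, C2-C3 drops to a single bond, and N9-O7 drops to a single bond, while C6-C2 rises to a double bond. At the saddle point the reacting atoms form a ring of six atoms, and the transition state is endo.

What is new in the product, `CC(=O)N[C@:1]12[CH:6]=[CH:2][C@H:3]([O:7][N:9]1C)O2`? A six-membered ring runs through C1, N9, O7, C3, C2 and C6, and the furan oxygen now bridges C1 and C3. C1 carries the acetamido nitrogen, that oxygen, C6 and N9; C3 carries its hydrogen, that oxygen, C2 and O7.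

Both barriers are electronic energies in the gas phase, counted from the separated molecules, on geometries from B3LYP-D3(BJ)/def2-SVP. 17.6 kcal/mol at B3LYP/def2-SVP, 10.7 kcal/mol at B3LYP-D3(BJ)/def2-SVP: this step's barrier moves by -6.9 kcal/mol between the two. Eight of ten of the 638 steps of its class computed alike show a move between -8.9 kcal/mol and -6.0 kcal/mol, with a median of -7.2 kcal/mol: this step lies inside that span. For a next step of this class computed alike: add the class's median to the barrier at B3LYP/def2-SVP and allow for 1.7 kcal/mol: so near the sum came to the barrier at B3LYP-D3(BJ)/def2-SVP in eight of ten or more of these steps. Tried on this step: 10.4 kcal/mol expected, 10.7 kcal/mol found at B3LYP-D3(BJ)/def2-SVP: off by 0.3 kcal/mol, inside the allowance.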